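`CC[C:5](/[CH:9]=[CH:7]\[CH:4]=[CH:2]\C)=[C:1]=O`

Notes to self on this ring closure. A methyl group and one hydrogen sit on C2, an ethyl group sits on C5, and an oxygen sits on C1, all as drawn in `CC[C:5](/[CH:9]=[CH:7]\[CH:4]=[CH:2]\C)=[C:1]=O>>CC[C:5]1=[CH:9][CH:7]=[CH:4][C@@H:2](C)[C:1]1=O`. The step drawn here, read from left to right, is a six-electron ring closure of a dienylketene to a cyclohexa-2,4-dienone.

The left-hand molecule, `C/[CH:2]=[CH:4]/[CH:7]=[CH:9]\[C:5](=[C:1]=O)CC`, is an open chain with a ketene unit at one end, and C1 is the central carbon of that unit. C5 is linked through C9 and C7 and C4 to C2, the alkene carbon at the far end of the diene. The right-hand molecule, `CCC1=CC=C[C@@H](C)C1=O`, is a six-membered ring.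

One bond is new on the product side: C1-C2 forms, and that closes the ring. No bond is gone outright; the rest is a change of bond order. C1-C5 drops to a single bond. C9-C7 drops to a single bond. C4-C2 drops to a single bond. C5-C9 rises to a double bond. C7-C4 rises to a double bond. Counting carbon-carbon double bonds gives three on the left and two on the right.

C1 ends as a ketone carbon, bonded to C2, C5 and the oxygen. C2 ends as a saturated carbon and a stereocentre, drawn with one configuration.

Each reaction energy is the difference between the reactant and the product, each at its lowest located minimum: what the product side has, less what the reactant side has; the geometries, the harmonic frequencies and the energies all come from one level, B3LYP-D3(BJ)/def2-SVP in the gas phase; in this class one molecule becomes another. In electronic energy the reaction energy is -27.7 kcal/mol, with zero-point energy -25.5 kcal/mol: this step's correction comes to +2.2 kcal/mol. Zero-point energy is what vibrations hold even at absolute zero; the number of molecules stays the same, so no free motion is traded for vibration: the correction comes from vibrations that have grown stiffer or softer. For the 14,077 computed steps of whatever class in which one molecule becomes another, the largest with 26 non-hydrogen atoms, the median of the corrections is 0.0 kcal/mol and four in five fall between -0.9 kcal/mol and +1.8 kcal/mol; a step of an unknown class can go by its electronic reaction energy alone, give or take 1.8 kcal/mol. For the 127 steps counted in this class alone the correction has a median of +1.8 kcal/mol and spans +1.6 kcal/mol to +2.3 kcal/mol in four cases of five; this step's own correction lies inside that range. With the class known, add 1.8 kcal/mol to a further step's electronic reaction energy to get the one with zero-point energy, with a margin of 0.5 kcal/mol, that range's farthest reach from its median; a margin here is on the correction alone, not on the reaction energy's own accuracy. Worked on this step, the rule by the count of molecules keeps -27.7 kcal/mol; computed: -25.5 kcal/mol; 2.2 kcal/mol apart, outside the count's margin of 1.8 kcal/mol. By the class's rule the estimate is -27.7 kcal/mol plus 1.8 kcal/mol, or -25.9 kcal/mol: a gap of 0.4 kcal/mol to the computed -25.5 kcal/mol, inside that rule's margin of 0.5 kcal/mol; of the two the class's rule lands nearer.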